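The two diazo compounds `COC(=O)[C:1](C)=[N+:2]=[N-:6]` and `CC[C:1](C)=[N+:2]=[N-:6]` differ in one group. Each has a methyl group on its diazo carbon C1, and C1 also bears a methoxycarbonyl group in the one and an ethyl group in the other. Both meet the same alkyne, `[CH:4]#[C:5]C(F)(F)F`, whose C5 bears a trifluoromethyl group and whose C4 bears a hydrogen. As drawn, C1-C5 and N6-C4 are the two bonds that form, and C1, N2, N6, C4 and C5 close a ring of five atoms. The varied group sits directly on C1, an atom that gains a bond.

The forecaster reasoned that the trifluoromethyl group would make the alkyne a poor donor and a good acceptor. It reasoned that the barrier would then depend on how readily the carbon end of the diazo compound could give electrons to the alkyne. Two alkyl groups on C1 were expected to push electron density onto that carbon and raise its filled frontier orbital. The ester group was expected to draw density away from C1 and lower that orbital, and it should stabilise the diazo compound as well. The forecaster pictured the ester member as acceptor meeting acceptor, with a weaker interaction. The ester should also have to twist out of conjugation as C1 pyramidalized, at a cost in distortion. The forecaster concluded that the ethyl member should have the lower barrier, and it guessed a size for the gap.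

What follows is electronic energy at ωB97M-V/def2-TZVP on geometries from B3LYP-D3(BJ)/def2-SVP in the gas phase wherever nothing else is named, with each barrier counted from the separated molecules. As to the direction of the effect, the blind forecast that the ethyl member would have the lower barrier holds: the barrier in electronic energy above the separated molecules at ωB97M-V/def2-TZVP//B3LYP-D3(BJ)/def2-SVP in the gas phase for the ethyl member, 6.3 kcal/mol, is lower than that for the methoxycarbonyl member, 13.5 kcal/mol. The blind forecast of 5.0 kcal/mol for the gap by which the ethyl member would lie below the other, both barriers taken in electronic energy above the separated molecules at ωB97M-V/def2-TZVP//B3LYP-D3(BJ)/def2-SVP in the gas phase, came out 2.2 kcal/mol too small. With ethyl in place of methoxycarbonyl on C1, the barrier in electronic energy above the separated molecules at ωB97M-V/def2-TZVP//B3LYP-D3(BJ)/def2-SVP in the gas phase of the ethyl member lies 7.2 kcal/mol below that of the methoxycarbonyl member. For comparison, the barrier in electronic energy above the separated molecules at B3LYP-D3(BJ)/def2-SVP in the gas phase for the ethyl member, 2.2 kcal/mol, is lower than that for the methoxycarbonyl member, 8.8 kcal/mol.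

What remains is to look inside the two transition states. The bond orders are of Wiberg's kind, in the IAO basis and the charges are IAO charges, at B3LYP-D3(BJ)/def2-SVP. The transition state is early in both members. The varied group stands on C1. The bond to ask about next is C1-C5. C1-C5 at the transition state of the methoxycarbonyl member, 2.29 Å, is shorter than that bond at the transition state of the ethyl member, 2.36 Å. The second new bond, N6-C4, closes at the other end of the ring. N6-C4 at the transition state of the methoxycarbonyl member, 2.21 Å, is shorter than that bond at the transition state of the ethyl member, 2.29 Å. At the transition state of the ethyl member, C1-C5 and N6-C4 are about equally far along.

The charges on the two atoms of the diazo unit that take up these bonds come next. The charge on C1 at the transition state of the methoxycarbonyl member, -0.01 e, is more negative than that at the transition state of the ethyl member, 0.03 e, and the charge on N6 at the transition state of the methoxycarbonyl member, -0.05 e, is more positive than that at the transition state of the ethyl member, -0.10 e. At the alkyne end, the two members are about the same in the charge on C5 and the charge on C4, all at the transition state. For the finished ring, the reaction energy in electronic energy between the separate, relaxed molecules of the two sides at ωB97M-V/def2-TZVP//B3LYP-D3(BJ)/def2-SVP in the gas phase for the ethyl member, -66.4 kcal/mol, is lower than that for the methoxycarbonyl member, -54.1 kcal/mol.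

Does the C1-C5 distance at the transition state go along with the barrier here?

In this pair the lower barrier in electronic energy above the separated molecules at ωB97M-V/def2-TZVP//B3LYP-D3(BJ)/def2-SVP in the gas phase goes with the longer C1-C5 distance at the transition state.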